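Take the reaction as drawn, `C[N:6]([SiH3:8])[C:5](c1cccc(Cl)c1)=[O:4]>>C/[N:6]=[C:5](\c1cccc(Cl)c1)[O:4][SiH3:8]`, and read off what sits on the reacting atoms. N6 carries a methyl group, the silyl group with Si8, and C5. C5 carries N6, a phenyl ring with a chlorine at the meta position, and O4, bound by a double bond. Si8 carries three hydrogens beside its bond to N6. O4 has C5 as its one neighbour. The step drawn here, read from left to right, is a 1,3-shift of a silyl group from nitrogen to oxygen.

Where do you find the reacting atoms, then? Follow the chain in your drawing: Si8, N6, C5, O4. In the reactant, Si8 stands at one end of that chain, bonded to N6, and O4 stands at the other end, with no bond to silicon. What has to change between the two drawings? Four bonds. Si8-N6 breaks. Si8-O4 forms, a new bond between the two ends of the chain. N6-C5 rises to a double bond, and C5-O4 drops to a single bond.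

And what stays where it was? Check each substituent in turn: the methyl group remains on N6, the chlorinated phenyl ring remains on C5, and the three hydrogens remain on Si8. Neither side carries a formal charge, and the atoms on the left are the atoms on the right.

What is new in the product, `C/[N:6]=[C:5](/[O:4][SiH3:8])c1cccc(Cl)c1`? O4 now bears the silyl group, with a single bond on each side, to C5 and to Si8, and N6 now bears just the methyl group and its double bond to C5.

Both barriers are electronic energies in the gas phase, counted from the reactant at its lowest located minimum, on geometries from B3LYP-D3(BJ)/def2-SVP. This step's barrier reads 11.0 kcal/mol at M06-2X/def2-TZVP and 10.2 kcal/mol at ωB97M-V/def2-TZVP, a move by -0.8 kcal/mol. The class's own record, 137 steps computed alike: a median move of -1.3 kcal/mol, eight of ten from -1.7 kcal/mol to -0.6 kcal/mol: this step lies inside that span. What to allow for on a next step of this class computed alike: 0.7 kcal/mol around the barrier at M06-2X/def2-TZVP with the class's median added, as in eight of ten or more of these steps. This step's own sum, 9.7 kcal/mol, misses its barrier at ωB97M-V/def2-TZVP by 0.5 kcal/mol: within the allowance; taken as it is, the barrier at M06-2X/def2-TZVP misses that at ωB97M-V/def2-TZVP by 0.8 kcal/mol; this step is itself among the 137 steps counted.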